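`O=[C:8]=[CH:7]Cl.O=[N+]([O-])c1cccc([CH:3]=[O:5])c1`

Two new bonds have to be made in this step, C7-C3 and C8-O5, and you can read both off the reaction as drawn: `O=[C:8]=[CH:7]Cl.O=[N+]([O-])c1cccc([CH:3]=[O:5])c1>>O=[N+]([O-])c1cccc([C@@H:3]2[C@@H:7](Cl)[C:8](=O)[O:5]2)c1`. The step drawn here, read from left to right, is a [2+2] cycloaddition of a ketene with a carbonyl compound to a beta-lactone.

Take the left side with me. In `O=[C:8]=[CH:7]Cl` you see C8 standing between two double bonds, one to its own oxygen and one to C7, and you see that C7 carries a chlorine and a hydrogen. Now the partner, `O=[N+]([O-])c1cccc([CH:3]=[O:5])c1`. There C3 is the aldehyde carbon: it carries a hydrogen, it is double-bonded to O5, and it is attached to a benzene ring. That ring also carries a nitro group, in the meta position.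

Now go to the right side, `O=[N+]([O-])c1cccc([C@@H:3]2[C@@H:7](Cl)[C:8](=O)[O:5]2)c1`. You can trace the new connections with your finger: C3 is bonded to C7, C7 to C8, C8 to O5, and O5 back to C3. The product holds a four-membered ring. The chlorine stays on C7, and the benzene ring stays on C3. No atom is lost on the way across the arrow. You also see what has to give way: C7-C8 drops to a single bond, and C3-O5 drops to a single bond. The double bond from C8 to its own oxygen stands on both sides of the arrow.

You need two conventions for the walk. For the bonds, the bond orders are of Wiberg's kind, in the IAO basis and the charges are IAO charges. For the energies, barriers are counted from the complex of the two partners; unless something else is named they are given in electronic energy, in the gas phase, at B3LYP-D3(BJ)/def2-SVP.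

Keep your eye on the atoms C7, C3, C8 and O5. Watch C7-C3 and C8-O5 here: at 25% of the stretch of the path in which the bonds change the electronic energy at B3LYP-D3(BJ)/def2-SVP in the gas phase is 17.4 kcal/mol above the complex of the two partners, with C7-C3 at 2.59 Å (bond order 0.17), C8-O5 at 1.70 Å (0.49).

Where does the transition state lie? The transition state lies at 27% of the stretch of the path in which the bonds change. Judged by how far the bond changes have come, the transition state is early.

And how high is that point? The computed climb is a barrier of 17.4 kcal/mol in electronic energy above the complex of the two partners at B3LYP-D3(BJ)/def2-SVP in the gas phase. Right beside it stands a barrier of 22.0 kcal/mol in electronic energy above the complex of the two partners at ωB97M-V/def2-TZVP//B3LYP-D3(BJ)/def2-SVP in the gas phase.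

Do C7-C3 and C8-O5 change together, or one after the other? Along the path C7-C3 lags behind C8-O5.

Next, take C7-C3 and C8-O5 once more: at 49% of the stretch of the path in which the bonds change the electronic energy at B3LYP-D3(BJ)/def2-SVP in the gas phase is 15.3 kcal/mol above the complex of the two partners, with C7-C3 at 2.33 Å (bond order 0.42), C8-O5 at 1.46 Å (0.80).

At 49% of that stretch the path is not yet at its end: the energy there lies 41.4 kcal/mol above the minimum at the product end of the path. The calculation gives a reaction energy of -26.1 kcal/mol in electronic energy between the minima at the two ends of the path at B3LYP-D3(BJ)/def2-SVP in the gas phase.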